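Which bonds have to be made and broken in `C[C@@H](c1ccc([N+](=O)[O-])cc1)[CH:7]=[O+:6][BH3-:3]>>C[C@@H](c1ccc([N+](=O)[O-])cc1)[CH2:7][O:6][BH2:3]`?

As drawn, from left to right, this step is a hydride shift from boron to carbon in the Lewis adduct of a borane and a carbonyl compound.

The new bond is H3-C7, and the bond that breaks is B3-H3. H3 is the atom common to both. In the same step C7-O6 drops to a single bond.

What is the molecule on the left? It is an aldehyde whose carbonyl oxygen, O6, is bound to the boron atom B3 of a borane unit. B3 bears three hydrogens, H3 among them, and C7, the carbonyl carbon, bears one. As drawn, O6 has a formal positive charge and B3 a formal negative charge.

What is the molecule on the right? It is an alkoxyborane. B3 bears two hydrogens and C7 is now a methylene carbon, with the former H3 as one of its two hydrogens. The drawing puts no formal charge on O6 or B3.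

How does the count of bonds at the reacting atoms differ between the two sides? B3 has four bonds as drawn on the left and three on the right. C7 has three neighbouring atoms on the left and four on the right.

What is the substituent on C7? It is a tertiary carbon, a stereocentre, that bears a methyl group and a benzene ring with a nitro group in the para position.

Geometries, harmonic frequencies and energies are all computed at B3LYP-D3(BJ)/def2-SVP in the gas phase; in this class one molecule becomes another; both reaction energies are taken between the reactant and the product, each at its lowest located minimum, the reactant side's energy being taken off the product side's.

For this step the calculation gives a reaction energy of -39.5 kcal/mol in electronic energy and of -36.7 kcal/mol with zero-point energy: its correction is +2.8 kcal/mol.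

Every vibration keeps some energy even at absolute zero, its zero-point energy; the number of molecules stays the same, so no free motion is traded for vibration: the correction comes from vibrations that have grown stiffer or softer.

Taking every class together, over 14,077 computed steps in which one molecule becomes another, none larger than 26 non-hydrogen atoms, the corrections centre on a median of 0.0 kcal/mol, with four in five between -0.9 kcal/mol and +1.8 kcal/mol; without a class to go by, the estimate is the electronic reaction energy itself, give or take 1.8 kcal/mol.

For the 253 steps counted in this class alone the correction has a median of +2.6 kcal/mol and spans +2.1 kcal/mol to +2.8 kcal/mol in four cases of five; this step lies at the upper end of that range.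

Knowing the class sharpens the estimate: add 2.6 kcal/mol to the electronic reaction energy of a further step to reach the one with zero-point energy, margin 0.5 kcal/mol, as far as that range reaches from the median; neither margin says how accurate a reaction energy is at this level: each measures the spread of the correction.

Worked on this step, the rule by the count of molecules keeps -39.5 kcal/mol; computed: -36.7 kcal/mol; 2.8 kcal/mol apart, outside the count's margin of 1.8 kcal/mol.

The class's rule, worked likewise: -39.5 kcal/mol plus 2.6 kcal/mol gives -36.9 kcal/mol, 0.2 kcal/mol from the computed -36.7 kcal/mol, inside the class's margin of 0.5 kcal/mol; the nearer estimate is the class's.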